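Let us begin with what stands on the board. The reaction as drawn for the methoxy member is `C/[N+:3]([CH2-:4])=[CH:9]/[C:1](C)=[O:2].CO[C:10]#[CH:7]>>CO[C:10]1=[CH:7][CH2:4][N:3](C)[C@H:9]1[C:1](C)=[O:2]`. In the ylide `C/[N+:3]([CH2-:4])=[CH:9]/[C:1](C)=[O:2]`, C9 carries an acetyl group and a hydrogen, N3 carries a methyl group, and C4 is a bare methylene end. The alkyne `CO[C:10]#[CH:7]` has a methoxy group on C10 and a hydrogen on C7. In the second member we swap it for `C1CC1[C:10]#[CH:7]`, with a cyclopropyl group on C10. Two bonds form, C9-C10 and C4-C7, the N3-C9 double bond becomes single, and the C10-C7 triple bond is drawn as a double bond in the product. The one change therefore sits directly on a reacting atom, an atom that gains a bond.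

What would we expect from the structures alone? The forecaster reasoned that the acetyl group would leave C4 as the nucleophilic end of the ylide and C9 as the electrophilic end, which is probably mistaken: the acetyl group stabilises negative charge on C9, so the usual picture is the reverse. The forecaster reasoned that a methoxy group would push electron density onto C7, and that C10 would be left electron-poor. The forecaster argued that the required pairing would then be a mismatch at both forming bonds. A cyclopropyl group was thought to be a weak donor that would leave the alkyne behaving like a plain terminal one. The forecaster concluded that the cyclopropyl member would have the lower barrier, and it guessed a size for the gap.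

The level is ωB97M-V/def2-TZVP//B3LYP-D3(BJ)/def2-SVP in the gas phase, the energies are given in electronic energy and a barrier is counted from the separated molecules, unless something else is named. On the direction of the effect, the blind forecast that the cyclopropyl member would have the lower barrier does not hold: the barrier in electronic energy above the separated molecules at ωB97M-V/def2-TZVP//B3LYP-D3(BJ)/def2-SVP in the gas phase for the cyclopropyl member, 6.6 kcal/mol, is higher than that for the methoxy member, 4.9 kcal/mol. The blind forecast of 2.5 kcal/mol for the gap by which the cyclopropyl member would lie below the other, both barriers taken in electronic energy above the separated molecules at ωB97M-V/def2-TZVP//B3LYP-D3(BJ)/def2-SVP in the gas phase, came out 4.2 kcal/mol too large. Set side by side, the barrier in electronic energy above the separated molecules at ωB97M-V/def2-TZVP//B3LYP-D3(BJ)/def2-SVP in the gas phase of the cyclopropyl member lies 1.7 kcal/mol above that of the methoxy member. A second pair of barriers stands beside these: the barrier in electronic energy above the separated molecules at B3LYP-D3(BJ)/def2-SVP in the gas phase for the methoxy member, 2.0 kcal/mol, and that for the cyclopropyl member, 2.9 kcal/mol, are about the same.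

Now we go to the two transition states. The bond orders are of Wiberg's kind, in the IAO basis and the charges are IAO charges, at B3LYP-D3(BJ)/def2-SVP. The transition state is early in both members. We take the two forming bonds in the methoxy member: at the transition state of the methoxy member, C4-C7 and C9-C10 are about equally far along. How evenly do the two bonds change in each member? The synchronicity at the transition state of the methoxy member, 0.97, is larger than that at the transition state of the cyclopropyl member, 0.74. For the forming bonds and the two ylide ends, the two members are about the same in the mean share of their change in bond order that the two forming bonds have made, the charge on C9 and the charge on C4, all at the transition state.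

We can also look at where the step ends, and there the reaction energy in electronic energy between the separate, relaxed molecules of the two sides at ωB97M-V/def2-TZVP//B3LYP-D3(BJ)/def2-SVP in the gas phase for the methoxy member, -79.6 kcal/mol, is lower than that for the cyclopropyl member, -71.6 kcal/mol.

Back to the atom we changed. C10 bears the new group, and at that atom the charge on C10 at the transition state of the methoxy member, 0.12 e, is more positive than that at the transition state of the cyclopropyl member, -0.04 e. Its partner in the alkyne is C7, and here the charge on C7 at the transition state of the methoxy member, -0.36 e, is more negative than that at the transition state of the cyclopropyl member, -0.26 e.

Does the barrier go along with the charge on C7 in these two members?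

In this pair the lower barrier in electronic energy above the separated molecules at ωB97M-V/def2-TZVP//B3LYP-D3(BJ)/def2-SVP in the gas phase goes with the more negative charge on C7 at the transition state.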